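`C[C:7]1(C)[O:9][CH:2]=[C:4]1C(=O)C(F)(F)F>>C[C:7](C)=[C:4](C(=O)C(F)(F)F)[CH:2]=[O:9]`

`C[C:7]1(C)[O:9][CH:2]=[C:4]1c1c(F)c(F)c(F)c(F)c1F>>C[C:7](C)=[C:4](c1c(F)c(F)c(F)c(F)c1F)[CH:2]=[O:9]`

The pair shown is made of two reactions of a single class: from left to right as drawn, a four-electron ring opening of a 2H-oxete each time.

Common to both members: the skeleton that reacts. Each left-hand side is a four-membered ring of one oxygen and three carbons, with one carbon-carbon double bond in it. Going round that ring: C7 carries two methyl groups and is bonded to O9 and C4, O9 is bonded to C2, C2 carries one hydrogen, and C2 is double-bonded to C4. Each right-hand side is an open chain with no ring left from those four atoms. There, C2 is the carbon of an aldehyde group, with O9 as its oxygen, and C4 is singly bonded to C2 and double-bonded to C7.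

Bond changes, read off the drawing and identical for both members: O9-C7 breaks, and this is the one bond that is gone outright. O9-C2 rises to a double bond. C4-C7 rises to a double bond. C2-C4 drops to a single bond. No pair of atoms is newly joined.

The one changed group sits on C4. In the trifluoroacetyl member it is a trifluoroacetyl group, attached through its carbonyl carbon. In the pentafluorophenyl member it is a pentafluorophenyl ring, attached through one ring carbon. C4 is itself an atom whose bonds change, and the group stands directly on it on both sides of both reactions.

Reactants and products keep the structures optimised at B3LYP-D3(BJ)/def2-SVP, where their harmonic frequencies are computed as well; a difference of 1.0 kcal/mol or less is too close to call; above that, the lower reaction energy is the more negative or less positive one; one definition serves both members: right-hand side less left-hand side, taken between the reactant and the product, each at its lowest located minimum; neither the level nor the medium changes: each number is a reaction energy at B3LYP-D3(BJ)/def2-SVP in the gas phase; free energy is meant at 298.15 K, with each molecule as an ideal gas at 1 atm.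

For the reaction energy in electronic energy the calculation returns -13.3 kcal/mol for the trifluoroacetyl member and -17.4 kcal/mol for the pentafluorophenyl member; the two differ by 4.1 kcal/mol, with the pentafluorophenyl member the lower.

In free energy the trifluoroacetyl member shows a reaction energy of -14.7 kcal/mol, the pentafluorophenyl member one of -19.2 kcal/mol: a difference of 4.5 kcal/mol, and the pentafluorophenyl member lies lower.

The difference, the pentafluorophenyl member's reaction energy less the trifluoroacetyl member's, is what a formal exchange would cost or give: the pentafluorophenyl member's reaction forwards together with the trifluoroacetyl member's backwards.

The step from electronic energy to free energy changes the reaction energy of the trifluoroacetyl member by -1.4 kcal/mol and that of the pentafluorophenyl member by -1.8 kcal/mol; that takes the difference from -4.1 kcal/mol to -4.5 kcal/mol: a change of 0.4 kcal/mol.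

From 264 reactions of this class 368 pairs were formed and counted: the median sizes are 1.4 kcal/mol for the shift of a reaction energy and 0.4 kcal/mol for the change of a difference; in eight pairs out of ten the change stays at 0.7 kcal/mol or less; ranking is possible in electronic energy for 303 pairs: in free energy the ranking comes out the same in 290, opposite in none, too close to call in 13; that count includes this pair.

For one more pair from the class, the difference in free energy can be put equal to the one in electronic energy, a rule that is off by 0.7 kcal/mol or less eight times out of ten; the lower member stays the lower in 290 of 303 pairs that can be ranked; the 0.4 kcal/mol of a difference compares with 1.4 kcal/mol for a reaction energy on its own: at least double; the 0.7 kcal/mol reflects how the differences scatter, not how accurate the harmonic treatment is.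

For this pair the rule is off by 0.4 kcal/mol, a miss within the 0.7 kcal/mol that covers eight pairs in ten; and the pentafluorophenyl member keeps the lower reaction energy from electronic energy to free energy.

How often such an estimate holds was counted on some computed cases of the class; for further cases it may hold less often.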